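How close can someone come to the barrier and the transition state of this step with only the drawing to go on?

Start with what the forecaster could see and what it could not. It had the structures, the bonds that change, the level, the medium and the question in front of it, and it had no number from the calculation. Here is the step as drawn: `[CH:1]#[N+:6][CH2-:7].Fc1cccc([C:5]#[CH:9])c1>>Fc1cccc([C:5]2=[CH:9][CH:1]=[N:6][CH2:7]2)c1`. The step drawn here, read from left to right, is a 1,3-dipolar cycloaddition of a nitrile ylide to an alkyne. Partner A is `[CH:1]#[N+:6][CH2-:7]`, which bears C1, N6 and C7, and partner B is `[CH:9]#[C:5]c1cccc(F)c1`, which bears C5 and C9.

Read the labels slowly. C1 is the carbon that carries one hydrogen and stands on the triple bond to N6, and C7 is the methylene end on the other side of that nitrogen. C5 carries the fluorophenyl ring, and C9 is the terminal alkyne carbon. Two bonds form, C1-C9 and C7-C5. The product holds a five-membered ring beside the fluorophenyl ring.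

From these structures the forecaster reasoned that partner A should be a very reactive dipole with a high-lying filled orbital concentrated on C7, though it probably mistook the end, as in this nitrile ylide that orbital is usually taken to be largest on C1. It reasoned that partner B would be a modest acceptor, with the fluorine lowering the empty orbital slightly by induction. The forecaster concluded that the main interaction should be the filled orbital of partner A donating into the empty orbital of partner B. It expected the bond from the carbanion end to run ahead, with C7-C5 the shorter of the two forming bonds at the transition state. The forecaster expected C1-C9 to be the longer one. The forecaster argued that so reactive a dipole and a strongly exergonic ring closure should leave a small electronic barrier. It expected the free-energy barrier to come mainly from bringing two molecules together and freezing their translations and rotations. The forecaster judged that the transition state should be early, with both forming bonds still long.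

Now to the calculation, one item at a time, beginning with the saddle point itself. It has a single imaginary frequency of 401i cm-1, and the path has a single stage.

Next comes the geometry of the forming bonds. For the bond between C1 and C9, the path ends with C1-C9 at 1.46 Å at the product end of the path, and the optimised transition state has C1-C9 at 2.32 Å at the transition state. The forecast of 2.45 Å for C1-C9 was 0.13 Å too long, which counts as a hit. The bond between C7 and C5 ends with C7-C5 at 1.51 Å at the product end of the path, and the transition state has C7-C5 at 2.58 Å at the transition state. The forecast of 2.30 Å for C7-C5 was 0.28 Å too short. The guess that C7-C5 would run ahead as the shorter forming bond did not hold: C1-C9 is the shorter one.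

Length is one scale for a forming bond. The bond order is a second scale: by bond order is meant the Wiberg bond order in the IAO basis, by charge the IAO charge, at B3LYP-D3(BJ)/def2-SVP. The transition state carries C1-C9 with a bond order of 0.26 at the transition state and C7-C5 with a bond order of 0.17, along with C9-C5 with a bond order of 2.58 and N6-C7 with a bond order of 1.51. On this scale, C1-C9 has covered 22% of the way to its product bond order, and C7-C5 has covered 16% of the way to its product bond order. On average the two forming bonds stand at 19% of their change in bond order. That brings up the position of the transition state on the path. The blind forecast that the transition state would be early holds: the transition state is early.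

Now the energies, and their convention: energies are given in free energy (low modes after Grimme, 1 M) at PBE0-D3(BJ)/def2-TZVP//B3LYP-D3(BJ)/def2-SVP in the gas phase, unless something else is named, and a barrier is counted from the separated molecules. Getting the partners into their transition-state shapes has a price: the electronic distortion energy of partner A at B3LYP-D3(BJ)/def2-SVP in the gas phase, 9.4 kcal/mol, is larger than that of partner B, 6.1 kcal/mol. The two distorted partners then meet with an electronic interaction energy of -10.0 kcal/mol between the two distorted partners at the transition state at B3LYP-D3(BJ)/def2-SVP in the gas phase. Next comes a barrier in electronic energy above the separated molecules at B3LYP-D3(BJ)/def2-SVP in the gas phase that comes to 5.4 kcal/mol. In free energy, on the geometries optimised at B3LYP-D3(BJ)/def2-SVP, the saddle point's and those of the minima on both sides, the barrier in free energy (low modes after Grimme, 1 M) above the separated molecules in the gas phase comes to 16.3 kcal/mol at B3LYP-D3(BJ)/def2-SVP, 17.8 kcal/mol at B3LYP-D3(BJ)/def2-TZVP, 18.1 kcal/mol at M06-2X/6-311+G(d,p), 14.9 kcal/mol at PBE0-D3(BJ)/def2-SVP and 16.1 kcal/mol at PBE0-D3(BJ)/def2-TZVP. The blind forecast of 17.0 kcal/mol for the barrier in free energy (low modes after Grimme, 1 M) above the separated molecules at PBE0-D3(BJ)/def2-TZVP//B3LYP-D3(BJ)/def2-SVP in the gas phase was 0.9 kcal/mol too high, which counts as a hit.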